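Look at what the drawn reactant carries around its reacting atoms: `C[C@:7]1(c2ccccc2F)[CH2:6][C:3](=O)[O:4]1>>C[C:7](c1ccccc1F)=[O:4].O=[C:3]=[CH2:6]`. As drawn, from left to right, this step is a [2+2] cycloreversion of a beta-lactone to a ketene and a carbonyl compound. What sits on C7? Four different things: a methyl group, a benzene ring with fluorine on the ring carbon next to the one bonded to C7, the ring oxygen O4 and the methylene carbon C6. You can see that C7 bears no hydrogen and, as drawn, is a stereocentre. And C6? It bears two hydrogens and is bonded to C7 and C3. C3 is the carbonyl carbon of the lactone, with a double bond to an oxygen that is not part of the ring and single bonds to C6 and O4. How big is the ring? Count C7, C6, C3 and O4: four atoms, closed by four single bonds.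

Which bonds change? Two ring bonds, opposite each other, break: C6-C7 breaks, and O4-C3 breaks. Each of the other two ring bonds stays: C6-C3 rises to a double bond, and C7-O4 rises to a double bond. What do you get? Two molecules, with C7 and O4 in one and C6 and C3 in the other. The ketone `C[C:7](=[O:4])c1ccccc1F` is new by its double bond between C7 and O4; C7 now has three neighbours and is no stereocentre. The ketene `[CH2:6]=[C:3]=O` is new by its double bond between C6 and C3, and C3 now bears two double bonds. Is anything charged? No atom carries a formal charge on either side. The bonds to the methyl group, to the benzene ring and to fluorine are the same on both sides.

B3LYP-D3(BJ)/def2-SVP for energies, geometries and harmonic frequencies alike, an ideal gas at 298.15 K and 1 atm; in this class one molecule passes through the saddle point, and barriers count from the reactant at its lowest located minimum. A Gibbs free energy of activation adds to the electronic barrier the changes in zero-point energy, thermal enthalpy and, times minus the temperature, entropy. This reaction's barrier: 48.7 kcal/mol in electronic energy, 45.1 kcal/mol in free energy; the correction is -3.6 kcal/mol. One molecule keeps its translation and nearly all its rotation: the entropy term alone comes to -1.1 kcal/mol. 166 reactions of the class are counted: their median correction is -3.4 kcal/mol, and four of five run from -4.2 kcal/mol to -2.7 kcal/mol; here it lies inside that range. What to try on a further reaction of the class: take off 3.4 kcal/mol, allow a margin of 0.8 kcal/mol; at least four cases in five stayed inside that. For this reaction the median correction gives 45.3 kcal/mol, the computed barrier 45.1 kcal/mol: a gap of 0.2 kcal/mol, inside the margin.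

How often such an estimate holds was counted on some computed cases of the class; for further cases it may hold less often.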